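Notes for later, starting from what the drawing gives at the reacting atoms: `C/[N:1]=[N+:9](\C)[N-:3]C(=O)C(F)(F)F.COC(=O)O[CH:6]=[CH2:2]>>COC(=O)O[C@H:6]1[N:1](C)[N:9](C)[N:3](C(=O)C(F)(F)F)[CH2:2]1`. The step drawn here, read from left to right, is a 1,3-dipolar cycloaddition of an azimine to an alkene.

On the left, the azimine is a chain of three nitrogens. N1 and N9 each carry a methyl group, and N3 carries the trifluoroacetyl group. The formal charges sit on the chain: plus on N9, minus on N3, with N1 neutral and double-bonded to N9. The alkene has the methoxycarbonyloxy group on C6, attached through oxygen, and C2 is a bare methylene end. On the right stands one molecule, a ring of five atoms: three nitrogens in a row and two carbons, drawn with no formal charges.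

Two bonds form. N1-C6 forms between the nitrogen end with the methyl group and the alkene carbon with the oxygen on it. N3-C2 forms between the nitrogen end with the trifluoroacetyl group and the methylene end. N1-N9 drops to a single bond, and C6-C2 drops to a single bond. No bond breaks as drawn. C6 has a defined configuration in the drawn product. The transition state is exo, taking the methoxycarbonyloxy group as the reference group.

The class is one in which two molecules become one; geometries, harmonic frequencies and energies are all computed at B3LYP-D3(BJ)/def2-SVP in the gas phase; both reaction energies are taken between the separate, relaxed molecules of the two sides, the reactant side's energy being taken off the product side's. In electronic energy the reaction energy is -52.9 kcal/mol, with zero-point energy -48.2 kcal/mol: this step's correction comes to +4.7 kcal/mol. Joining two molecules into one turns part of their free motion into vibrations; each vibration holds zero-point energy even at absolute zero, and the product side carries more of that energy. Leaving the class aside and counting all 22,029 computed steps in which two molecules become one, none larger than 28 non-hydrogen atoms, around a median of +4.5 kcal/mol, four in five of the corrections lie from +3.4 kcal/mol to +5.6 kcal/mol; a step of an unknown class can go by this: add 4.5 kcal/mol to its electronic reaction energy, give or take 1.1 kcal/mol. That count is mostly of cycloadditions, though, and a whole class of any kind can lie outside its margin. Within the class, over 232 counted steps, the correction has its median at +4.6 kcal/mol; +4.2 kcal/mol to +5.1 kcal/mol holds four of five; the step told here stands inside that range. The finer rule puts the reaction energy with zero-point energy of a further step of the class at its electronic reaction energy plus 4.6 kcal/mol, margin 0.5 kcal/mol, that range's farthest reach from its median; such a margin covers the correction alone and says nothing of how accurate either reaction energy is. On this step, by the count of molecules alone, -52.9 kcal/mol plus 4.5 kcal/mol gives -48.4 kcal/mol, 0.2 kcal/mol from the computed -48.2 kcal/mol: inside the count's margin of 1.1 kcal/mol. The class's rule on this step: -52.9 kcal/mol plus 4.6 kcal/mol gives -48.3 kcal/mol, 0.1 kcal/mol from the computed -48.2 kcal/mol, inside the class's margin of 0.5 kcal/mol; here the class's rule comes nearer.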